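What happens in `[H]/[N:9]=[CH:1]/C.C[CH:4]([OH:7])[CH2:2]N>>C[CH:4]=[O:7].C[CH:1]([NH2:9])[CH2:2]N`, and how does its barrier compare between two kinds of calculation?

Two bonds have to be made, C1-C2 and N9-H7, and two have to be broken, C2-C4 and H7-O7, while C4-O7 and C1-N9 change their order. Steps of two public data sets, computed anew, with the same pattern of forming, breaking and order-changing bonds between the same elements make up its class.

Let us take the molecules one at a time. One partner, `[H]/[N:9]=[CH:1]/C`, is the imine of acetaldehyde. Its carbon C1 carries a methyl group and a hydrogen and stands in a double bond to N9, and N9 carries one hydrogen and nothing else. The other partner, `C[CH:4]([OH:7])[CH2:2]N`, is an amino alcohol with a chain of three carbons. Its carbon C4 carries a methyl group, a hydrogen, the hydroxyl oxygen O7 and the methylene carbon C2. O7 holds H7, and C2 carries the amino group, whose nitrogen takes no part in the bond changes. Each end of C2-C4 therefore bears a nitrogen or an oxygen. None of the four molecules has a ring as drawn, and none has a formal charge.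

Now the changes themselves. C2-C4 breaks and C1-C2 forms, so the methylene carbon with its amino group passes from C4 to C1. H7-O7 breaks and N9-H7 forms, so H7 passes from oxygen to nitrogen. C1-N9 drops to a single bond, and C4-O7 rises to a double bond. At the saddle point the reacting atoms C1, C2, C4, O7, H7 and N9 form a ring of six atoms.

What is new in the products is acetaldehyde, `C[CH:4]=[O:7]`, built on C4 and O7, and the diamine `C[CH:1]([NH2:9])[CH2:2]N`, in which C1 now bears C2 and an amino group on N9.

Electronic energies in the gas phase, barriers from the separated molecules; both levels on geometries from B3LYP-D3(BJ)/def2-SVP.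

At B3LYP/def2-SVP this step's barrier is 64.1 kcal/mol, at B3LYP-D3(BJ)/def2-SVP 56.6 kcal/mol: a move by -7.5 kcal/mol. Over 130 steps of the class, computed alike, that change has a median of -6.7 kcal/mol; its middle eight tenths run from -8.1 kcal/mol to -5.5 kcal/mol: this step lies inside that span. A next step of this class computed alike: its barrier at B3LYP/def2-SVP plus the class's median, give or take 1.4 kcal/mol, is what to expect at B3LYP-D3(BJ)/def2-SVP: it held in eight of ten or more of these steps. For this step too the sum came within the allowance: 57.4 kcal/mol, 0.8 kcal/mol from its barrier at B3LYP-D3(BJ)/def2-SVP; with nothing added the two barriers lie 7.5 kcal/mol apart; this step is itself among the 130 steps counted.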